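The one bond that has to be made in `CC/[C:5]([CH:3]=[CH2:9])=[CH:6]/[CH:8]=[C:7]=O>>CC[C:5]1=[CH:3][CH2:9][C:7](=O)[CH:8]=[CH:6]1` is C7-C9, and no bond has to be broken outright, though five others change their order among C3, C5, C6, C7, C8 and C9. The step drawn here, read from left to right, is a six-electron ring closure of a dienylketene to a cyclohexa-2,4-dienone. The reactant `[CH2:9]=[CH:3]/[C:5](=[CH:6]\[CH:8]=[C:7]=O)CC` is an open chain of six carbons in the sequence C9, C3, C5, C6, C8, C7, with an oxygen doubly bonded to C7. C9 is a methylene terminus, doubly bonded to C3, which bears one hydrogen. C5 carries the ethyl group, the sole substituent on the chain, and has no hydrogen. C5 is doubly bonded to C6, and as drawn C3 and C8 stand on the same side of that double bond, with the ethyl group opposite C8. C6 and C8 each bear one hydrogen and are joined by a single bond. C8 is doubly bonded to C7, the ketene carbon, which thus has two double bonds, one to C8 and one to oxygen. C7-C9 joins the two ends of the chain and closes the ring. C3-C9 drops to a single bond, C5-C3 rises to a double bond, C6-C5 drops to a single bond, C8-C6 rises to a double bond, and C7-C8 drops to a single bond. Every hydrogen stays on the carbon that bears it in the reactant. The product `CC[C:5]1=[CH:3][CH2:9][C:7](=O)[CH:8]=[CH:6]1` is a six-membered carbon ring with two double bonds in the ring, a ketone at C7 and a ring methylene at C9, and the ethyl group stands on C5. Gas phase, electronic energies, barriers from the reactant at its lowest located minimum; the geometries come from B3LYP-D3(BJ)/def2-SVP. From B3LYP/def2-SVP to B3LYP-D3(BJ)/def2-SVP this step's barrier goes from 12.0 kcal/mol to 10.6 kcal/mol: by -1.4 kcal/mol. The 66 steps of its class computed alike show -1.8 kcal/mol in the median for that change, eight of ten between -3.5 kcal/mol and -1.3 kcal/mol: this step lies inside that span. The barrier at B3LYP/def2-SVP with the class's median added came within 1.7 kcal/mol of the barrier at B3LYP-D3(BJ)/def2-SVP in eight of ten or more of these steps: allow for as much on a next step of the class. On this step itself 12.0 kcal/mol with the median added gives 10.2 kcal/mol, 0.4 kcal/mol from the 10.6 kcal/mol at B3LYP-D3(BJ)/def2-SVP: within that allowance; taken as it is, the barrier at B3LYP/def2-SVP misses that at B3LYP-D3(BJ)/def2-SVP by 1.4 kcal/mol; this step is itself among the 66 steps counted.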